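At the reactant end of the path stands `[H]/[N:3]=[CH:5]/[C:2]1(C)C(C)(C)N=[CH:1]1`. A four-membered ring holds C1 and C2, a nitrogen atom and a carbon atom with two methyl groups. C1 is the ring's imine carbon, doubly bonded to the ring nitrogen and singly bonded to C2. C2 is quaternary: besides its two ring bonds it bears a methyl group and the exocyclic carbon C5, which is doubly bonded to N3, and N3 carries one hydrogen atom. The product is `CC1(C)N=[CH:1][NH:3][CH:5]=[C:2]1C`, a six-membered ring in which C1 is bonded to N3 and has no bond to C2.

Comparison of the two drawings gives the list of changes. N3-C1 forms. C2-C1 breaks. C2-C5 rises to a double bond, and N3-C5 drops to a single bond. C1 thus moves from C2 to N3, across the unit made of C2, C5 and N3, and the four reacting atoms form a ring of four at the transition state. The hydrogen atom stays on N3, and the double bond between C1 and the ring nitrogen is drawn the same on both sides.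

Three questions are open. How high is the barrier for this shift? Where on the path does the transition state lie? How does the change of N3-C1 stand against that of C2-C1 along the path?

Two conventions come first: bond orders are Wiberg bond orders in the IAO basis and charges are IAO charges, and energies are given in electronic energy at B3LYP-D3(BJ)/def2-SVP in the gas phase, unless something else is named, and a barrier is counted from the minimum at the reactant end of the path.

The distance from N3 to C1 and the length of the ring bond C2-C1 are the quantities to look at near the start of the stretch: at 2% of the stretch of the path in which the bonds change the electronic energy at B3LYP-D3(BJ)/def2-SVP in the gas phase is 22.2 kcal/mol above the minimum at the reactant end of the path, with N3-C1 at 2.31 Å (bond order 0.06), C2-C1 at 1.64 Å (0.93).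

The next thing to look at is the place where each of the two bonds passes the midpoint of its change. In the calculation, C2-C1 is half changed at 49% of the stretch of the path in which the bonds change, and N3-C1 is half changed at 54% of that stretch. As for the course as a whole, the path has a single stage.

The position of the saddle point is the next question. Along the computed path, the transition state comes at 51% of the stretch of the path in which the bonds change, and judged by how far the bond changes have come, the transition state is central. The same two distances are read there: at 51% of the stretch of the path in which the bonds change the electronic energy at B3LYP-D3(BJ)/def2-SVP in the gas phase is 59.6 kcal/mol above the minimum at the reactant end of the path, with N3-C1 at 1.89 Å (bond order 0.50), C2-C1 at 2.10 Å (0.47).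

The height of this point answers the question of the barrier. The path's own level yields a barrier in electronic energy above the minimum at the reactant end of the path at B3LYP-D3(BJ)/def2-SVP in the gas phase that comes to 59.6 kcal/mol. A single-point energy on the same geometries leads to a barrier in electronic energy above the minimum at the reactant end of the path at ωB97M-V/def2-TZVP//B3LYP-D3(BJ)/def2-SVP in the gas phase that comes to 64.8 kcal/mol.

What remains is the end of the stretch, where C1 belongs to the six-membered ring: at 100% of the stretch of the path in which the bonds change the electronic energy at B3LYP-D3(BJ)/def2-SVP in the gas phase is 1.2 kcal/mol above the minimum at the reactant end of the path, with N3-C1 at 1.46 Å (bond order 1.00), C2-C1 at 2.49 Å (0.01).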